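`FC(F)(F)/[CH:7]=[CH:8]/[CH:2]=[CH2:6].CC(=O)/[CH:5]=[CH:4]/Cl`

One group changes and nothing else: C7 carries a trifluoromethyl group in `C=C/C=C/C(F)(F)F` and a methyl group in `C=C/C=C/C`. The partner in both is `CC(=O)/C=C/Cl`. I call these the trifluoromethyl member and the methyl member. I write out the first of them: `FC(F)(F)/[CH:7]=[CH:8]/[CH:2]=[CH2:6].CC(=O)/[CH:5]=[CH:4]/Cl>>CC(=O)[C@@H:5]1[CH2:6][CH:2]=[CH:8][C@H:7](C(F)(F)F)[C@H:4]1Cl`. Two bonds form, C6-C5 and C7-C4, and a six-membered ring closes. C6-C2, C8-C7 and C5-C4 each drop to a single bond, and C2-C8 rises to a double bond. The varied group therefore sits directly on a reacting atom: C7 is one end of the new C7-C4 bond. Three questions are open. How high is the barrier for each member? What does the change do to C7-C4 at the transition state? Does it reach C6-C5, at the opposite end of the chain?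

I start with energy. What follows is electronic energy at ωB97M-V/def2-TZVP on geometries from B3LYP-D3(BJ)/def2-SVP in the gas phase wherever nothing else is named, with each barrier counted from the separated molecules. In the calculation, from the methyl member to the trifluoromethyl member the barrier in electronic energy above the separated molecules at ωB97M-V/def2-TZVP//B3LYP-D3(BJ)/def2-SVP in the gas phase goes up by 1.8 kcal/mol, from 16.8 kcal/mol to 18.6 kcal/mol.

Now I look at each transition state, one bond at a time. The changed carbon belongs to C7-C4, so I take that bond now. C7-C4 at the transition state of the trifluoromethyl member, 2.20 Å, is longer than that bond at the transition state of the methyl member, 2.16 Å. Then I go to C6-C5. C6-C5 at the transition state of the trifluoromethyl member, 2.30 Å, is shorter than that bond at the transition state of the methyl member, 2.34 Å.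

Next I compare the two new bonds inside each member, one member at a time. C6-C5 at the transition state of the trifluoromethyl member, 2.30 Å, is longer than C7-C4, 2.20 Å. C6-C5 at the transition state of the methyl member, 2.34 Å, is longer than C7-C4, 2.16 Å.

How far have the two bonds come, and how evenly? Bond orders are Wiberg bond orders in the IAO basis, at B3LYP-D3(BJ)/def2-SVP. The two members are about the same in the mean share of their change in bond order that the two forming bonds have made and the synchronicity, all at the transition state. I place both members on the path: the transition state is early in both members.

Where does the step end? The reaction energy in electronic energy between the separate, relaxed molecules of the two sides at ωB97M-V/def2-TZVP//B3LYP-D3(BJ)/def2-SVP in the gas phase for the methyl member, -47.1 kcal/mol, and that for the trifluoromethyl member, -46.4 kcal/mol, are about the same.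

The optimised structures offer one more view of the barrier: the barrier in electronic energy above the separated molecules at B3LYP-D3(BJ)/def2-SVP in the gas phase for the trifluoromethyl member, 11.7 kcal/mol, is higher than that for the methyl member, 10.3 kcal/mol.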